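I start with the structures as drawn: `COC(=O)[c:11]1[n:7][n:9][cH:4][n:1][n:10]1.C[C:6]#[C:5]Br>>COC(=O)[C@:11]12[N:7]=[N:9][C@H:4]([N:1]=[N:10]1)[C:6](C)=[C:5]2Br`. C11 carries the ester group. C4 carries a hydrogen. C11 sits between N7 and N10, and C4 sits between N9 and N1. The azine partner is a six-membered ring with four nitrogen atoms and two carbon atoms. In the alkyne, C5 carries bromine and C6 carries a methyl group.

As drawn, from left to right, this step is a Diels-Alder reaction of an azine with an alkyne.

Two bonds form: C11-C5 and C4-C6. In the product, C5-C6 is drawn as a double bond, and so are N7-N9 and N10-N1. So I have one saddle point to place. How high is it? Which number do I call the barrier, and how far apart do the candidates lie?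

I fix my convention now: energies are given in electronic energy at ωB97M-V/def2-TZVP//B3LYP-D3(BJ)/def2-SVP in the gas phase and a barrier is counted from the separated molecules, unless something else is named. On that footing, this step carries an 18.0 kcal/mol barrier above the separated molecules, in electronic energy at ωB97M-V/def2-TZVP//B3LYP-D3(BJ)/def2-SVP in the gas phase.

What does zero-point energy do to it? I get an 18.9 kcal/mol barrier above the separated molecules, in electronic energy with zero-point energy at ωB97M-V/def2-TZVP//B3LYP-D3(BJ)/def2-SVP in the gas phase. And enthalpy? Here I write down an 18.3 kcal/mol barrier above the separated molecules, in enthalpy at ωB97M-V/def2-TZVP//B3LYP-D3(BJ)/def2-SVP in the gas phase.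

Free energy is the next kind. The saddle point now carries a 32.0 kcal/mol barrier above the separated molecules, in free energy (harmonic, 1 atm) at ωB97M-V/def2-TZVP//B3LYP-D3(BJ)/def2-SVP in the gas phase. For the size of that shift, the barrier, counted from the separated molecules, rises by 14.0 kcal/mol when free energy (harmonic, 1 atm) takes the place of electronic energy at B3LYP-D3(BJ)/def2-SVP in the gas phase. Now the low modes get their own treatment, and the calculation gives a 32.3 kcal/mol barrier above the separated molecules, in free energy (low modes after Grimme, 1 atm) at ωB97M-V/def2-TZVP//B3LYP-D3(BJ)/def2-SVP in the gas phase.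

One choice remains. The standard state of a free energy for dissolved species is the fixed reference concentration at which every species is taken to stand. With that choice made, I note a 30.1 kcal/mol barrier above the separated molecules, in free energy (harmonic, 1 M) at ωB97M-V/def2-TZVP//B3LYP-D3(BJ)/def2-SVP in the gas phase. With the low-mode treatment as well, I note a 30.4 kcal/mol barrier above the separated molecules, in free energy (low modes after Grimme, 1 M) at ωB97M-V/def2-TZVP//B3LYP-D3(BJ)/def2-SVP in the gas phase.

Next I keep the structures and switch the level. On the geometries optimised at B3LYP-D3(BJ)/def2-SVP, the saddle point's and those of the minima on both sides, the barrier in electronic energy above the separated molecules in the gas phase comes to 13.5 kcal/mol at B3LYP-D3(BJ)/def2-SVP, 23.2 kcal/mol at B3LYP/6-31G(d), 11.9 kcal/mol at PBE0-D3(BJ)/def2-SVP, 13.6 kcal/mol at PBE0-D3(BJ)/def2-TZVP and 18.0 kcal/mol at ωB97M-V/def2-TZVP.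

I take the shifts one at a time. Going from B3LYP-D3(BJ)/def2-SVP to B3LYP/6-31G(d)//B3LYP-D3(BJ)/def2-SVP, in electronic energy in the gas phase, raises the barrier, counted from the separated molecules, by 9.7 kcal/mol. Next, going from B3LYP-D3(BJ)/def2-SVP to PBE0-D3(BJ)/def2-SVP//B3LYP-D3(BJ)/def2-SVP, in electronic energy in the gas phase, lowers the barrier, counted from the separated molecules, by 1.6 kcal/mol. Then, going from B3LYP-D3(BJ)/def2-SVP to PBE0-D3(BJ)/def2-TZVP//B3LYP-D3(BJ)/def2-SVP, in electronic energy in the gas phase, moves the barrier, counted from the separated molecules, by 0.1 kcal/mol: the two values count as about the same.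

Where does the step lead? It ends with a -38.8 kcal/mol reaction energy between the minima at the two ends of the path, in electronic energy at ωB97M-V/def2-TZVP//B3LYP-D3(BJ)/def2-SVP in the gas phase. It also shows a -36.1 kcal/mol reaction energy between the minima at the two ends of the path, in electronic energy at B3LYP-D3(BJ)/def2-SVP in the gas phase.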